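How does the sulfur ring in this molecule come open, and how high is the climb?

Good question, and the best place to begin is the reactant end, where every bond is still as drawn. Here is the reaction, left side to right side: `c1ccc(O[C@H:6]2[CH:7]=[CH:5][S:1]2)cc1>>c1ccc(O/[CH:6]=[CH:7]/[CH:5]=[S:1])cc1`. Read the left side slowly. The ring has four atoms: S1, C5, C7 and C6. Sulfur S1 is bonded to C5 and to C6, and C5 and C7 share a double bond. C6 is the saturated carbon of the ring; it carries one hydrogen and the oxygen of the phenoxy group, and it is drawn as a stereocentre. The benzene ring on that oxygen is drawn alike on both sides, so we can leave it aside.

As drawn, from left to right, this step is a four-electron ring opening of a 2H-thiete.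

Now read the right side and compare it atom by atom. The four-membered ring is gone, and the same atoms form an open chain running from the oxygen through C6, C7 and C5 to S1. One bond breaks: S1-C6. S1-C5 rises to a double bond, C7-C6 rises to a double bond, and C5-C7 drops to a single bond.

Two conventions come next, and then we can walk along the path. What follows is electronic energy at B3LYP-D3(BJ)/def2-SVP in the gas phase, with each barrier counted from the minimum at the reactant end of the path, wherever nothing else is named. The bond orders are of Wiberg's kind, in the IAO basis. The path runs in one stage.

Each stop on our walk gives a place in the stretch, an energy, and the length and bond order of the one bond we follow. Keep your eye on S1-C6, the bond that breaks. The point at 4% of the stretch of the path in which the bonds change has an electronic energy at B3LYP-D3(BJ)/def2-SVP in the gas phase of 1.5 kcal/mol above the minimum at the reactant end of the path, with 2.06 Å for S1-C6 (bond order 0.82).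

Next comes the top of the climb, and a few questions belong there. How far has S1-C6 changed at the transition state? At the transition state the breaking bond stands at 52% of its change in bond order; under 40% counts as early and over 60% as late, so it is central; the per cent of the stretch measures something else, the place on the way. And where on the way does the transition state lie? 49% of the stretch of the path in which the bonds change lies before the transition state. How high does it stand? The calculation gives a barrier of 7.3 kcal/mol at B3LYP-D3(BJ)/def2-SVP in the gas phase, in electronic energy, above the minimum at the reactant end of the path. Right beside it stands the second computed value, a barrier of 12.5 kcal/mol at ωB97M-V/def2-TZVP//B3LYP-D3(BJ)/def2-SVP in the gas phase, in electronic energy, above the minimum at the reactant end of the path.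

Then return to S1-C6 on the other side of the transition state. The point at 96% of the stretch of the path in which the bonds change has an electronic energy at B3LYP-D3(BJ)/def2-SVP in the gas phase of 0.4 kcal/mol above the minimum at the reactant end of the path, with 2.85 Å for S1-C6 (bond order 0.17). The point at 96% of that stretch is not the path's end: its energy stands 13.8 kcal/mol above the minimum at the product end of the path. The step has a reaction energy of -13.4 kcal/mol at B3LYP-D3(BJ)/def2-SVP in the gas phase, in electronic energy, between the minima at the two ends of the path.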